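The bonds to be made in `[CH:5]#[N+:8][S-:4].CO[C:9]#[CH:2]>>CO[c:9]1[cH:5][n:8][s:4][cH:2]1` are C5-C9 and S4-C2. The step drawn here, read from left to right, is a 1,3-dipolar cycloaddition of a nitrile sulfide to an alkyne. The nitrile sulfide `[CH:5]#[N+:8][S-:4]` is an open chain of three heavy atoms: C5 carries one hydrogen and is triply bonded to N8, which bears a formal positive charge, and N8 is singly bonded to S4, which bears a formal negative charge and has no further substituent. The alkyne `CO[C:9]#[CH:2]` has a carbon-carbon triple bond, C9-C2; C9 carries the oxygen of a methoxy group and C2 carries one hydrogen. No bond is lost outright: C5-N8 and C9-C2, each drawn triple on the reactant side, are drawn double on the product side. The product `CO[c:9]1[cH:5][n:8][s:4][cH:2]1` is a five-membered ring with a methoxy group as its one substituent. N8 and S4 are formally neutral in it. The geometries come from B3LYP-D3(BJ)/def2-SVP and stay the same at both levels; electronic energies in the gas phase are used throughout; reaction energies are differences between the separate, relaxed molecules of the two sides. The reaction energy of this step is -90.1 kcal/mol at M06-2X/def2-TZVP, -95.9 kcal/mol at ωB97M-V/def2-TZVP, a shift of -5.8 kcal/mol. Within the class, over 396 counted steps, shifts run from -7.8 kcal/mol to -5.9 kcal/mol in eight cases of ten, with a median of -6.8 kcal/mol; among those counted, this step lies over that span. For a further step of this class, the reaction energy at ωB97M-V/def2-TZVP is estimated as the one at M06-2X/def2-TZVP less 6.8 kcal/mol, usually to within 1.0 kcal/mol, as far as that span reaches from the median; the margin is on the shift between the two levels alone, not on how accurate either level is. Applied to this step, the rule turns -90.1 kcal/mol into -96.9 kcal/mol (less 6.8 kcal/mol); the value computed at ωB97M-V/def2-TZVP is -95.9 kcal/mol, 1.0 kcal/mol away, inside the margin; since the margin is the span's longer side, a step beyond the end nearer the median can still lie inside it.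

How often such an estimate holds was counted on some computed cases of the class; for further cases it may hold less often.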